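The bonds to be made in `N#CC[N:5]=[N+:2]=[N-:8].CCOC(=O)[C:7]#[CH:3]>>CCOC(=O)[c:7]1[n:5](CC#N)[n:2][n:8][cH:3]1` are N5-C7 and N8-C3, each joining a nitrogen of the azide to a carbon of the alkyne. As drawn, from left to right, this step is a 1,3-dipolar cycloaddition of an azide to an alkyne. No bond between two atoms is broken outright in the structures as drawn: N2-N8 and C7-C3 link the same atoms on both sides of the arrow. The azide `N#CC[N:5]=[N+:2]=[N-:8]` is an unbranched chain of three nitrogens in the sequence N5, N2, N8, with double bonds drawn along it, a formal positive charge on N2 and a formal negative charge on N8. N5 is uncharged as drawn and bears a methylene carbon, which in turn carries the cyano group. The alkyne `CCOC(=O)[C:7]#[CH:3]` has C7-C3 drawn as a triple bond. C3 bears a hydrogen, and C7 bears the carbonyl carbon of an ethyl ester group. The new bonds therefore pair N5, the nitrogen with the cyanomethyl group, with C7, the carbon with the ester group, and they pair N8, the charged nitrogen end with no substituent, with C3, the carbon with the hydrogen. The cyano group and the ethoxy part of the ester stand outside the bonds that change. In the product `CCOC(=O)[c:7]1[n:5](CC#N)[n:2][n:8][cH:3]1`, the atoms C7, N5, N2, N8 and C3 make up a new five-membered ring, drawn with no formal charges; C7 bears the ester group, N5 the cyanomethyl group and C3 its hydrogen, while N2 and N8 carry no substituent. Counted from the separated molecules: electronic energies, gas phase, geometries from B3LYP-D3(BJ)/def2-SVP throughout. From B3LYP-D3(BJ)/def2-SVP to ωB97M-V/def2-TZVP this step's barrier goes from 9.2 kcal/mol to 15.9 kcal/mol: by +6.7 kcal/mol. Among the 125 steps of its class computed alike the median move is +5.8 kcal/mol; between +5.1 kcal/mol and +6.7 kcal/mol lie eight of ten: this step lies at the upper edge of that span. Add the class's median to a barrier at B3LYP-D3(BJ)/def2-SVP: in eight of ten or more of these steps the sum lay within 0.9 kcal/mol of the barrier at ωB97M-V/def2-TZVP; on a next step of the class allow for as much. On this step itself 9.2 kcal/mol with the median added gives 15.0 kcal/mol, 0.9 kcal/mol from the 15.9 kcal/mol at ωB97M-V/def2-TZVP: within that allowance.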